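Nothing gets taken on trust here, so the drawing comes first: `FC(F)(F)/[C:9]([CH:3]=[CH2:8])=[CH:4]\CCC/[CH:5]=[CH:7]/C(F)(F)F>>FC(F)(F)[C:9]1=[CH:3][CH2:8][C@H:7](C(F)(F)F)[C@H:5]2CCC[C@H:4]12`

What sits on the reacting atoms? A trifluoromethyl group stands on C9, inside the chain C8, C3, C9, C4, and a second one stands on C7. C8 is a methylene end that carries no group. Three methylene groups link C4 to C5. C8-C7 and C4-C5 are the two bonds that form. C3-C9 rises to a double bond, while C8-C3, C9-C4 and C7-C5 each drop to a single bond. The drawn product holds a six-membered ring fused to a five-membered ring.

The step drawn here, read from left to right, is an intramolecular Diels-Alder reaction.

The forecaster reasoned that each trifluoromethyl group would withdraw electrons, so that neither reacting unit should be activated toward the other. The forecaster thought the three-carbon tether would help by holding the units close, but that reaching the trans arrangement should cost energy. The forecaster judged that the barrier should lie somewhat above that of an unactivated pair. The forecaster expected C4-C5 to change before C8-C7. It reasoned that the short tether would pull C4 and C5 together first, and that the trifluoromethyl group on C7 should make C5 electrophilic. It expected one stage with a single transition state, since no stabilized diradical or zwitterion would be available. The forecaster expected the transition state to be central, since the reaction should release energy.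

Now the terms of the test. Unless something else is named, an energy here is an electronic energy at B3LYP-D3(BJ)/def2-SVP in the gas phase, and a barrier is counted from the minimum at the reactant end of the path. The bond orders are of Wiberg's kind, in the IAO basis.

How far apart stand C8 and C7, and C4 and C5? In the calculation, at 2% of the stretch of the path in which the bonds change the electronic energy at B3LYP-D3(BJ)/def2-SVP in the gas phase is 8.6 kcal/mol above the minimum at the reactant end of the path, with C8-C7 at 2.81 Å (bond order 0.05), C4-C5 at 2.62 Å (0.06).

Where does the transition state lie? The transition state comes at 46% of the stretch of the path in which the bonds change. The blind forecast that the transition state would be central does not hold: judged by how far the bond changes have come, the transition state is early.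

How high is that saddle point? The calculation gives a 17.1 kcal/mol barrier in electronic energy above the minimum at the reactant end of the path at B3LYP-D3(BJ)/def2-SVP in the gas phase, and beside it stands a 21.1 kcal/mol barrier in electronic energy above the minimum at the reactant end of the path at ωB97M-V/def2-TZVP//B3LYP-D3(BJ)/def2-SVP in the gas phase. On the height, the blind forecast of 25.0 kcal/mol for the barrier in electronic energy above the minimum at the reactant end of the path at B3LYP-D3(BJ)/def2-SVP in the gas phase lies 7.9 kcal/mol over the calculated value.

Does C4-C5 stand apart from C8-C7 at the saddle point? At the transition state, C4-C5 and C8-C7 are about equally far along. Along the whole stretch, C4-C5 is half changed at 55% of the stretch of the path in which the bonds change, and C8-C7 is half changed at 56% of that stretch. As for the sequence, the blind forecast that C4-C5 would change before C8-C7 along the path stays open: the calculation does not settle it.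

How many stages does the path take? The forecast that the path would run in one stage holds: the path runs in one stage.

And what of C8-C7 and C4-C5 at the last point worth asking about? Along the computed path, at 99% of the stretch of the path in which the bonds change the electronic energy at B3LYP-D3(BJ)/def2-SVP in the gas phase is 22.4 kcal/mol below the minimum at the reactant end of the path, with C8-C7 at 1.69 Å (bond order 0.93), C4-C5 at 1.62 Å (0.93).

The point at 99% of that stretch is not the path's end: its energy stands 18.2 kcal/mol above the minimum at the product end of the path. The calculation gives a -40.6 kcal/mol reaction energy in electronic energy between the minima at the two ends of the path at B3LYP-D3(BJ)/def2-SVP in the gas phase.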